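The bonds to be made and broken carry their labels in `C[N+:8](=[CH2:5])[N-:3]C(=O)C(F)(F)F.COC(=O)O[CH:2]=[CH2:9]>>COC(=O)O[C@H:2]1[CH2:5][N:8](C)[N:3](C(=O)C(F)(F)F)[CH2:9]1`. As drawn, from left to right, this step is a 1,3-dipolar cycloaddition of an azomethine imine to an alkene.

The first reactant, `[CH2:5]=[N+:8](C)[N-:3]C(=O)C(F)(F)F`, is the azomethine imine. Its N8 carries the formal positive charge, a methyl group and a double bond to C5, a methylene carbon with two hydrogens. N8 is also bonded to N3, which carries the formal negative charge and a trifluoroacetyl group, whose carbonyl carbon is the atom bonded to N3. The second reactant, `[CH2:9]=[CH:2]OC(=O)OC`, is the alkene: C2 bears one hydrogen and the oxygen of a methoxycarbonyloxy group, and C9 is the methylene end, with two hydrogens and no other substituent. C5-C2 forms between the methylene carbon of the azomethine imine and the oxygen-bearing carbon of the alkene. N3-C9 forms between the negatively charged nitrogen and the methylene end of the alkene. C5-N8 drops to a single bond, and C2-C9 drops to a single bond. The product, `COC(=O)O[C@H:2]1[CH2:5][N:8](C)[N:3](C(=O)C(F)(F)F)[CH2:9]1`, is a neutral molecule with a five-membered ring running through C2, C5, N8, N3 and C9. C2 is the one stereocentre as drawn, and its four neighbours are the carbonate oxygen, a hydrogen, C5 and C9.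

A barrier is counted from the separated molecules; the level is B3LYP-D3(BJ)/def2-SVP throughout, and the kind of energy is electronic; no structure was relaxed in a solvent model: each such model acts on the gas-phase geometries as they are. This step's barrier is 9.6 kcal/mol in a conductor-like polarizable continuum model of acetonitrile and 8.2 kcal/mol in the SMD (solvation model based on density) continuum model of acetonitrile: the change of model shifts the barrier by -1.4 kcal/mol. Among the steps counted for the class, 247 in all, this change of model moves the barrier by -0.7 kcal/mol in the median; -1.2 kcal/mol to -0.4 kcal/mol covers eight of ten steps; this step belongs to those counted and lies below that span. With a further step of the class in view, its barrier in the conductor-like model of acetonitrile less 0.7 kcal/mol stands for the one in the SMD model of acetonitrile, plus or minus 0.5 kcal/mol (so far does the span reach from its median); no error of a continuum model is in that margin, only the spread of the shift; more than half of the median shift is margin here (0.5 kcal/mol of 0.7 kcal/mol): the direction carries to a further step, the size much less so. For the step at hand, 9.6 kcal/mol less 0.7 kcal/mol gives 8.9 kcal/mol; computed in the SMD model of acetonitrile, the barrier is 8.2 kcal/mol, and that leaves 0.7 kcal/mol, outside the margin; the barrier in the conductor-like model of acetonitrile, left as it is, lies 1.4 kcal/mol from the value computed in the SMD model of acetonitrile.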